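Study notes, for later. The groups at the reacting atoms come straight off the drawing: `C[C:2](C)=[C:7]=O.C[C:6]#[C:9]C#N>>C[C:2]1(C)[C:7](=O)[C:6](C)=[C:9]1C#N`. As drawn, from left to right, this step is a [2+2] cycloaddition of a ketene with an alkyne to a cyclobutenone.

On the left stand two molecules. The ketene is dimethylketene: two methyl groups sit on C2, C2 is double-bonded to C7, and C7 carries the oxygen through a second double bond. The alkyne is a short chain with a triple bond between C6 and C9; a methyl group sits on C6 and the cyano group sits on C9. On the right stands one molecule, a cyclobutenone with its four-membered carbon ring.

Two bonds form. C2-C9 is new and links the dimethyl-bearing carbon of the ketene to the cyano-bearing carbon of the alkyne. C7-C6 is new as well and links the oxygen-bearing carbon of the ketene to the methyl-bearing carbon of the alkyne. No link between two atoms is gone outright on the product side. C2-C7 drops to a single bond. C6-C9, a triple bond on the left, is drawn as a double bond on the right. Neither side carries a formal charge. All four reacting atoms are carbons, and each one is free of hydrogen on both sides.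

Throughout this class two molecules become one; for both reaction energies the reactant side's energy is taken off the product side's: a difference between the separate, relaxed molecules of the two sides; the level is B3LYP-D3(BJ)/def2-SVP in the gas phase, for geometries and harmonic frequencies too. The correction of this step is +3.4 kcal/mol: its reaction energy is -43.6 kcal/mol in electronic energy and -40.2 kcal/mol with zero-point energy. Every vibration keeps some energy even at absolute zero, its zero-point energy; two molecules end as one, so free motion has turned into further vibrations, and the product side holds more zero-point energy. For the 22,029 computed steps of whatever class in which two molecules become one, the largest with 28 non-hydrogen atoms, the middle one of the corrections is +4.5 kcal/mol; four in five stay between +3.4 kcal/mol and +5.6 kcal/mol; so a step of no known class is estimated by its electronic reaction energy plus 4.5 kcal/mol, with 1.1 kcal/mol as the margin. That count is mostly of cycloadditions, though, and a whole class of any kind can lie outside its margin. The 76 steps counted for this class have their median correction at +4.0 kcal/mol, and four in five of the corrections lie between +3.5 kcal/mol and +5.2 kcal/mol; the step told here stands under that range. On a further step of the class the estimate of the reaction energy with zero-point energy is its electronic reaction energy plus 4.0 kcal/mol, give or take 1.2 kcal/mol, that range's farthest reach from its median; a margin here is on the correction alone, not on the reaction energy's own accuracy. Worked on this step, the rule by the count of molecules gives -39.1 kcal/mol; computed: -40.2 kcal/mol; 1.1 kcal/mol apart, inside the count's margin of 1.1 kcal/mol. By the class's median, -43.6 kcal/mol plus 4.0 kcal/mol, the estimate for this step is -39.6 kcal/mol: a gap of 0.6 kcal/mol to the computed -40.2 kcal/mol, inside the class's margin of 1.2 kcal/mol; here the class's rule comes nearer; since the class's margin is the longer side of the class's range, a step beyond the end nearer the median can still lie inside that margin.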